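Start with what sits at the reacting atoms in `[CH:4]#[N+:8][CH2-:2].CCC[C:7]#[C:3]C>>CCC[C:7]1=[C:3](C)[CH:4]=[N:8][CH2:2]1`. As drawn, from left to right, this step is a 1,3-dipolar cycloaddition of a nitrile ylide to an alkyne. In the ylide `[CH:4]#[N+:8][CH2-:2]`, C4 carries one hydrogen and a triple bond to N8, and N8 has the formal plus charge. On the other side of N8, C2 is a methylene end with the formal minus charge. In the alkyne `C[C:3]#[C:7]CCC`, C3 carries a methyl group and C7 a propyl group, and these two carbons share the triple bond. Two bonds form: C4-C3 and C2-C7. The product `CCC[C:7]1=[C:3](C)[CH:4]=[N:8][CH2:2]1` has a new five-membered ring, closed through N8, with no formal charges left. C3-C7 is a double bond in that ring, and C4 now has a double bond to N8. On geometries from B3LYP-D3(BJ)/def2-SVP throughout: electronic energies in the gas phase, with barriers from the separated molecules. Between M06-2X/def2-TZVP and ωB97M-V/def2-TZVP this step's barrier moves by -0.7 kcal/mol: from 12.9 kcal/mol to 12.2 kcal/mol. Among the 143 steps of its class computed alike the median move is -0.4 kcal/mol; between -0.7 kcal/mol and 0.0 kcal/mol lie eight of ten: this step lies at the lower edge of that span. A small median move, -0.4 kcal/mol: the allowance is what to mind; take the barrier at M06-2X/def2-TZVP of a next step computed alike and add the median of its class; the barrier at ωB97M-V/def2-TZVP should lie within 0.4 kcal/mol of that: eight of ten or more of the counted steps lay inside. Two distances for this step: 0.7 kcal/mol between its barriers at M06-2X/def2-TZVP and at ωB97M-V/def2-TZVP as they stand, 0.3 kcal/mol once the median is added (12.5 kcal/mol): the latter is within the allowance. The 143 steps counted include this step.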